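What exactly comes apart when this oxygen-bridged bicycle splits into two molecules?

Start from the groups on the reacting atoms in the step as drawn, `CC(=O)c1ccc([C:5]2=[C:6](C#N)[C@H:9]3O[C@@H:4]2[CH:8]=[CH:2]3)cc1>>CC(=O)c1ccc([C:5]#[C:6]C#N)cc1.o1[cH:9][cH:2][cH:8][cH:4]1`: C6 carries a cyano group, and C5 carries a phenyl ring with an acetyl group para to its point of attachment.

The step drawn here, read from left to right, is a retro-Diels-Alder loss of an alkyne from a 7-oxanorbornadiene to a furan.

The reactant is `CC(=O)c1ccc([C:5]2=[C:6](C#N)[C@@H:9]3[CH:2]=[CH:8][C@H:4]2O3)cc1`. Its skeleton is a six-membered carbon ring spanned by a single oxygen bridge. That oxygen links C4 and C9, and each of these two carbons carries one hydrogen. C4 is bonded to C5 and C8, while C9 is bonded to C6 and C2. The ring has two double bonds: C5-C6, which bears the two substituents, and C2-C8, whose carbons carry one hydrogen each.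

The product side has two molecules. One is the alkyne `CC(=O)c1ccc([C:5]#[C:6]C#N)cc1`, built around C5 and C6. The other is the furan `[cH:8]1[cH:2][cH:9]o[cH:4]1`, whose ring runs from the oxygen through C9, C2, C8 and C4 back to the oxygen.

Two bonds are gone on the product side: C9-C6 and C4-C5. Each of them joined a carbon of the oxygen bridge to a carbon of the substituted double bond. No bond appears between atoms that were unbonded in the reactant. Within the furan ring, C9-C2 rises to a double bond, C8-C4 rises to a double bond, and C2-C8 drops to a single bond. C5-C6, drawn double in the reactant, is a triple bond in the alkyne, where C6 has C5 and the cyano carbon as its neighbours, and C5 has C6 and the phenyl ring.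

Reaction energies are differences between the separate, relaxed molecules of the two sides; only the level of the energy changes: the geometries are those of B3LYP-D3(BJ)/def2-SVP; all energies are electronic energies in the gas phase.

At B3LYP/def2-SVP this step's reaction energy is 4.6 kcal/mol; at B3LYP-D3(BJ)/def2-SVP it is 14.0 kcal/mol; that is a shift of +9.4 kcal/mol.

Within the class, over 242 counted steps, the shift has its median at +7.0 kcal/mol; +5.5 kcal/mol to +10.2 kcal/mol holds eight of ten; this step, one of those counted, lies inside that span.

Given a further step of the class, the estimate of the reaction energy at B3LYP-D3(BJ)/def2-SVP is the value at B3LYP/def2-SVP plus 7.0 kcal/mol, with a margin of 3.2 kcal/mol, that span's farthest reach from its median; that margin is on the change of level alone.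

For this step the rule yields 4.6 kcal/mol plus 7.0 kcal/mol, that is 11.6 kcal/mol; the value computed at B3LYP-D3(BJ)/def2-SVP is 14.0 kcal/mol, 2.4 kcal/mol away, inside the margin.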